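Let us start from what stands on the board: `COC(=O)[CH:6]=[N+:1]=[N-:9].C[C:7]#[C:4]c1ncco1>>COC(=O)[C@@H:6]1[N:1]=[N:9][C:4](c2ncco2)=[C:7]1C`. The forecaster thought at once of a dipole with ends C6 and N9 adding across C7 and C4. The step drawn here, read from left to right, is a 1,3-dipolar cycloaddition of a diazo compound to an alkyne. Partner A is `COC(=O)[CH:6]=[N+:1]=[N-:9]`, which bears N1, C6 and N9, and partner B is `C[C:7]#[C:4]c1ncco1`, which bears C4 and C7.

Let us read the drawing slowly. C6 carries the ester group and one hydrogen. N1 stands between C6 and N9, and N9 is the end of the chain. In partner B a triple bond joins C7 to C4, C7 carries the methyl group, and C4 carries the oxazole ring. Two bonds form, C6-C7 and N9-C4, and they close a five-membered ring of C6, N1, N9, C4 and C7. In the drawn product C6-N1 drops to a single bond, and C7-C4 stands as a double bond between the methyl group and the oxazole ring. The ester group stays on C6 throughout.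

The forecaster reasoned that the oxazole ring on C4 would polarise the triple bond and place electron density on C7, which is probably mistaken, since an oxazole joined through its C=N carbon should draw density away from C7. The forecaster inferred that C6-C7 should be the shorter of the two forming bonds at the transition state, and that N9-C4 should be the longer one. The forecaster judged that an alkyne should be a poorer partner than an alkene, and it guessed the height of the barrier above the complex of the two partners on that ground. The forecaster assumed that the step should be exothermic, and it concluded that the transition state should be early.

Now we turn to the calculation and walk along the path. In the calculation the path runs in one stage. At the saddle point we take the two forming bonds one at a time. The optimised structure has C6-C7 measuring 2.25 Å at the transition state. The forecast of 2.22 Å for C6-C7 was 0.03 Å too short, which counts as a hit. Across the ring stands N9-C4 measuring 2.27 Å. The forecast of 2.62 Å for N9-C4 was 0.35 Å too long. What distances do these bonds reach in the ring? The product end has C6-C7 measuring 1.51 Å at the product end of the path and N9-C4 measuring 1.43 Å.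

Before we go on to bond orders, we fix what the word means here: the bond orders are of Wiberg's kind, in the IAO basis and the charges are IAO charges, at B3LYP-D3(BJ)/def2-SVP. The two new bonds show a C6-C7 bond order of 0.30 at the transition state and an N9-C4 bond order of 0.27. Inside the old frame of the partners we find a C6-N1 bond order of 1.25, a C7-C4 bond order of 2.37 and an N1-N9 bond order of 2.33. How far has each new bond come? C6-C7 stands at 30% of its change in bond order, and N9-C4 stands at 25% of its change in bond order. On average the two forming bonds stand at 28% of their change in bond order. Where does that place the saddle point on the path? The blind forecast that the transition state would be early holds: the transition state is early.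

Next we set the frontier orbitals side by side. Partner A has the HOMO of partner A at -6.8 eV at B3LYP-D3(BJ)/def2-SVP and the LUMO of partner A at -2.0 eV at B3LYP-D3(BJ)/def2-SVP. Partner B has the HOMO of partner B at -6.4 eV at B3LYP-D3(BJ)/def2-SVP and the LUMO of partner B at -1.0 eV at B3LYP-D3(BJ)/def2-SVP. The gap from the HOMO of partner B to the LUMO of partner A at B3LYP-D3(BJ)/def2-SVP, 4.4 eV, is smaller than the gap from the HOMO of partner A to the LUMO of partner B at B3LYP-D3(BJ)/def2-SVP, 5.8 eV.

Now the energy, and we begin with how we count it: the level is ωB97X-D/def2-TZVP//B3LYP-D3(BJ)/def2-SVP in the gas phase, the energies are given in electronic energy and a barrier is counted from the complex of the two partners, unless something else is named. The step as a whole comes out with a reaction energy of -40.4 kcal/mol at ωB97X-D/def2-TZVP//B3LYP-D3(BJ)/def2-SVP in the gas phase, in electronic energy, between the minima at the two ends of the path. That leaves the climb to the saddle point. On the geometries optimised at B3LYP-D3(BJ)/def2-SVP, the saddle point's and those of the minima on both sides, the barrier in electronic energy above the complex of the two partners in the gas phase comes to 26.4 kcal/mol at B3LYP-D3(BJ)/def2-SVP, 26.4 kcal/mol at B3LYP-D3(BJ)/def2-TZVP, 27.2 kcal/mol at M06-2X/6-31G(d), 24.6 kcal/mol at PBE0-D3(BJ)/def2-TZVP and 29.2 kcal/mol at ωB97X-D/def2-TZVP. The blind forecast of 18.5 kcal/mol for the barrier in electronic energy above the complex of the two partners at ωB97X-D/def2-TZVP//B3LYP-D3(BJ)/def2-SVP in the gas phase was 10.7 kcal/mol too low.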